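The question is how the step `C[S@:5](=O)[O:2][CH2:3][C:8]([N+](=O)[O-])=[CH2:6]>>C[S@@:5](=O)([CH2:6][C:8]([N+](=O)[O-])=[CH2:3])=[O:2]` runs from its reactant end to its product end, where its transition state lies, and how high its barrier is.

The ring of five atoms in which the bonds change runs S5, O2, C3, C8, C6 and closes through the forming bond C6-S5. Two of these atoms, S5 and O2, belong to the sulfur end of the reactant, and the other three, C3, C8 and C6, make up its carbon chain. In the reactant `[CH2:6]=[C:8]([CH2:3][O:2][S@:5](C)=O)[N+](=O)[O-]`, S5 carries a methyl group and an oxo oxygen and is joined through O2 to the methylene carbon C3. C3 is bonded to C8, which bears the nitro group and is double-bonded to the methylene end C6. In the product `[CH2:3]=[C:8]([CH2:6][S:5](C)(=O)=[O:2])[N+](=O)[O-]`, S5 has four neighbours: the methyl group, the oxo oxygen, O2 as a second oxo oxygen, and C6. The nitro group stays on C8, and C3 is now the methylene end.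

Reading the two drawings against each other, C6-S5 forms and C3-O2 breaks. C6-C8 drops to a single bond, C8-C3 rises to a double bond, and O2-S5 rises to a double bond. The step drawn here, read from left to right, is a [2,3] rearrangement of an allyl sulfinate to an allyl sulfone.

Unless something else is named, an energy here is an electronic energy at B3LYP-D3(BJ)/def2-SVP in the gas phase, and a barrier is counted from the minimum at the reactant end of the path. Likewise, by bond order is meant the Wiberg bond order in the IAO basis.

The atoms to watch are C6 and S5 in the forming bond, then C3 and O2 in the breaking one. 2% into the stretch of the path in which the bonds change, the electronic energy at B3LYP-D3(BJ)/def2-SVP in the gas phase stands at 15.7 kcal/mol above the minimum at the reactant end of the path; C6-S5 is 2.67 Å long (bond order 0.06), C3-O2 is 1.46 Å long (0.92).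

Where does the transition state lie? The transition state lies at 47% of the stretch of the path in which the bonds change.

How high is it? The calculation finds a barrier in electronic energy above the minimum at the reactant end of the path at B3LYP-D3(BJ)/def2-SVP in the gas phase that comes to 31.9 kcal/mol. Beside it stands a barrier in electronic energy above the minimum at the reactant end of the path at ωB97M-V/def2-TZVP//B3LYP-D3(BJ)/def2-SVP in the gas phase that comes to 29.4 kcal/mol.

How far have the forming and breaking bonds changed at the transition state? The two forming and breaking bonds have made 49% of their change in bond order at the transition state, on average: by that measure (under 40% early, over 60% late) it is central; where it lies on the way, in per cent of the stretch, is another measure. The path runs in one stage.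

The bonds to look at again are C6-S5 and C3-O2. 50% into the stretch of the path in which the bonds change, the electronic energy at B3LYP-D3(BJ)/def2-SVP in the gas phase stands at 31.8 kcal/mol above the minimum at the reactant end of the path; C6-S5 is 2.21 Å long (bond order 0.43), C3-O2 is 1.85 Å long (0.48).

The point at 50% of that stretch is not the path's end: its energy stands 29.6 kcal/mol above the minimum at the product end of the path. The computed step has a reaction energy in electronic energy between the minima at the two ends of the path at B3LYP-D3(BJ)/def2-SVP in the gas phase that comes to 2.2 kcal/mol. Oxidised sulfur needs a larger basis than def2-SVP. With the geometries unchanged, a better level, ωB97M-V/def2-TZVP, gives this step a reaction energy of -12.4 kcal/mol. In electronic energy the step is therefore downhill, not uphill.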